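Start with what is on the ring. Both reactants are four-membered rings holding one oxygen atom and one ring double bond. In the fluoro member, `C[C:9]1(C)[O:3][CH:8]=[C:7]1F`, O3 is bonded to C8 and C9, C9 carries two methyl groups, C8 carries a hydrogen, and C7 carries the fluorine. In the phenyl member, `C[C:9]1(C)[O:3][CH:8]=[C:7]1c1ccccc1`, a phenyl group stands on C7 in place of the fluorine, and the rest of the molecule is the same.

The step as drawn, for the fluoro member, is `C[C:9]1(C)[O:3][CH:8]=[C:7]1F>>C[C:9](C)=[C:7](F)[CH:8]=[O:3]`. By bond order is meant the Wiberg bond order in the IAO basis, at B3LYP-D3(BJ)/def2-SVP. Reading the drawing, O3-C9 breaks and the ring opens. O3-C8 rises to a double bond, C7-C9 rises to a double bond, and C8-C7 drops to a single bond. The changed group stands on C7. That carbon keeps its bonds to C8 and C9 as drawn, and it sits right next to C9, the atom that loses O3. It is also the shared atom of the two carbon-carbon bonds that change.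

A chemist planning this swap has three plain questions. How high is the barrier with each group on C7? Does the breaking bond look different at the transition state? Where does each opening end?

Energies are given in electronic energy at ωB97M-V/def2-TZVP//B3LYP-D3(BJ)/def2-SVP in the gas phase, unless something else is named, and a barrier is counted from the reactant at its lowest located minimum. For the swap on C7, the calculation has this result: going from the fluoro member to the phenyl member lowers the barrier in electronic energy above the reactant at its lowest located minimum at ωB97M-V/def2-TZVP//B3LYP-D3(BJ)/def2-SVP in the gas phase by 1.4 kcal/mol, from 29.6 kcal/mol to 28.2 kcal/mol.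

Now the transition state of each member, starting at the atoms next to the changed group. The bond there is O3-C9, the one that breaks. Put side by side, O3-C9 at the transition state of the fluoro member, 2.06 Å, and that bond at the transition state of the phenyl member, 2.08 Å, are about the same. For the place of the saddle point on the path, the transition state is central in both members.

Then the end of the step. The ring opens to `CC(C)=C(F)C=O` in the fluoro member and to `CC(C)=C(C=O)c1ccccc1` in the phenyl member. Comparing the two openings from start to finish, the reaction energy in electronic energy between the separate, relaxed molecules of the two sides at ωB97M-V/def2-TZVP//B3LYP-D3(BJ)/def2-SVP in the gas phase for the phenyl member, -16.7 kcal/mol, is higher than that for the fluoro member, -27.4 kcal/mol.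

Back to the barrier for one last look: the barrier in electronic energy above the reactant at its lowest located minimum at B3LYP-D3(BJ)/def2-SVP in the gas phase for the fluoro member, 25.7 kcal/mol, is higher than that for the phenyl member, 24.5 kcal/mol.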